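The bonds that have to break in `C[N:2](C)[C@@:8]1(COc2ccccc2)[N:5]=[N:6]1>>C[N:2](C)[C:8]COc1ccccc1.[N:5]#[N:6]` are C8-N5 and C8-N6, and no bond forms between atoms that start apart. The step drawn here, read from left to right, is a loss of dinitrogen from a diazirine to a carbene.

One molecule goes in, with no partner, and two come out. The reactant is built around a single carbon, C8. That carbon belongs to a three-membered ring whose other two members are N5 and N6, and these two nitrogens are joined to each other by a double bond. Neither nitrogen carries a hydrogen or a group: each has its bond to C8 and its double bond to the other nitrogen. C8 has four bonds and no hydrogen. Two of them lie in the ring, one goes to N2, and one goes to a methylene carbon. N2 is the nitrogen of a dimethylamino group, so it bears two methyl groups as well as C8. The methylene carbon is joined to an oxygen, and that oxygen carries an unsubstituted phenyl ring. No bond in this phenyl ether arm is on the list of changes, and no hydrogen moves anywhere in the step. N2-C8 is drawn as a single bond on both sides of the arrow.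

The three-membered ring is gone in the products. N5 and N6 leave as dinitrogen, joined by a triple bond and bonded to nothing else. C8 now bears two bonds, one to N2 and one to the methylene carbon, and it stands as a neutral carbene centre with no formal charge.

Electronic energies in the gas phase, barriers from the reactant at its lowest located minimum; both levels on geometries from B3LYP-D3(BJ)/def2-SVP. This step's barrier is 21.7 kcal/mol at M06-2X/def2-TZVP and 19.6 kcal/mol at ωB97M-V/def2-TZVP: it moves by -2.1 kcal/mol. Of its class 53 steps are computed alike: for them that move has a median of -2.1 kcal/mol, and eight of ten lie between -2.4 kcal/mol and -1.8 kcal/mol: this step lies inside that span. In eight of ten or more of these steps the class's median, added to the barrier at M06-2X/def2-TZVP, gave the barrier at ωB97M-V/def2-TZVP to within 0.3 kcal/mol: on a next step of the class computed alike allow for that much. For this step too the sum came within the allowance: 19.6 kcal/mol, 0.0 kcal/mol from its barrier at ωB97M-V/def2-TZVP; with nothing added the two barriers lie 2.1 kcal/mol apart; this step is one of the 53 steps counted.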